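The forecaster saw the two drawn structures, the list of bonds that change, and the method to be used. It saw no energy, no distance and no bond order from the calculation.

What do the structures show? The reactant is `C/[C:4](N[C:6](O)=[O:7])=[CH:1]/N`, an open chain in which C4 carries a methyl group and a nitrogen that links it to C6. C6 bears a hydroxyl group and the doubly bonded O7. C1 carries an amino group and is doubly bonded to C4. The product is `C[C@:4]12N[C@@:6]1(O)[O:7][C@H:1]2N`. In it C6-C4 forms and C1-O7 forms, so two rings close at once: a ring of three atoms made of C4, the nitrogen and C6, and a ring of four atoms made of C4, C6, O7 and C1. The two rings share one edge. In the drawing C4-C1 drops to a single bond, and C6-O7 drops to a single bond as well. The reacting atoms form a ring of four atoms at the saddle point.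

How high should the climb be? The forecaster reasoned that two small fused rings would make the product costly. It thought that the two double bonds would give up what they have in the open chain. The forecaster judged the hydroxyl and amino groups to be onlookers that would offer no relief. It argued that the tether would be too short to allow an easier approach, so it expected a tight and distorted saddle point with a very high barrier.

Where on the path should the saddle point lie? The forecaster expected it to be late, with both new bonds at similar separations close to their final lengths. It guessed that C1-O7 would be the somewhat shorter contact and that C6-C4 would be the somewhat less advanced one.

Now the calculation, beginning with geometry. For the carbon-carbon contact it gives a C6-C4 distance of 1.51 Å at the transition state, and the forecast of 2.05 Å for C6-C4 was 0.54 Å too long. At the far end of the path this bond shows a C6-C4 distance of 1.47 Å at the product end of the path.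

What of the carbon-oxygen contact? The calculation gives a C1-O7 distance of 2.23 Å at the transition state, and the forecast of 1.95 Å for C1-O7 was 0.28 Å too short. The finished bond shows a C1-O7 distance of 1.51 Å at the product end of the path.

How do the bond orders read at the same point? A word on definitions is needed: the bond orders are of Wiberg's kind, in the IAO basis and the charges are IAO charges, at B3LYP-D3(BJ)/def2-SVP. The calculation finds C6-C4 with a bond order of 0.79 at the transition state and C1-O7 with a bond order of 0.23. For the other two bonds of the ring it finds C4-C1 with a bond order of 1.01 and C6-O7 with a bond order of 1.24. On the sequence, along the path C6-C4 changes before C1-O7, and the path runs in one stage.

How do the charges respond? The calculation has C1 with a charge of -0.04 e at the reactant end of the path and C1 with a charge of 0.17 e at the transition state. For the oxygen it has O7 with a charge of -0.53 e at the reactant end of the path and O7 with a charge of -0.66 e at the transition state.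

How high is the saddle point? On convention: energies are given in electronic energy at ωB97M-V/def2-TZVP//B3LYP-D3(BJ)/def2-SVP in the gas phase, unless something else is named, and a barrier is counted from the minimum at the reactant end of the path. The calculation gives a barrier of 73.3 kcal/mol in electronic energy above the minimum at the reactant end of the path at ωB97M-V/def2-TZVP//B3LYP-D3(BJ)/def2-SVP in the gas phase. On this quantity, the blind forecast of 75.0 kcal/mol for the barrier in electronic energy above the minimum at the reactant end of the path at ωB97M-V/def2-TZVP//B3LYP-D3(BJ)/def2-SVP in the gas phase was 1.7 kcal/mol too high, which counts as a hit. For the step as a whole the calculation gives a reaction energy in electronic energy between the minima at the two ends of the path at ωB97M-V/def2-TZVP//B3LYP-D3(BJ)/def2-SVP in the gas phase that comes to 56.7 kcal/mol.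

How far along the path does the saddle point stand? By the calculation, C6-C4 stands at 87% of its change in bond order at the transition state, while C1-O7 stands at 27% of its change in bond order. The guess that C1-O7 would be the shorter contact and C6-C4 the less advanced one does not hold. Across both, on average the two forming bonds stand at 57% of their change in bond order. On the position: the blind forecast that the transition state would be late does not hold: this is a central transition state.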